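`C/[CH:5]=[N:2]\O[C:8](=O)[C:4](=O)O`

The atoms C5, N2, C8 and C4 form a ring of four atoms at the saddle point of the step `C/[CH:5]=[N:2]\O[C:8](=O)[C:4](=O)O>>C[CH:5]([N:2]1O[C:8]1=O)[C:4](=O)O`. In this step, as in every member of its class, a carbon-carbon bond forms, a carbon-nitrogen bond forms, a carbon-carbon bond breaks and a carbon-nitrogen double bond becomes a single bond; the members are steps that start from one molecule, all from a public data set and recomputed here. Of a structure only the changing bonds, and which of them have an atom in common, decide on membership; 10 non-hydrogen atoms is the largest member's size.

The reactant is an oxime ester of oxalic acid. Its carbon C5 carries a methyl group and one hydrogen and stands in a double bond to N2. N2 carries an oxygen atom, and that oxygen is the ester oxygen of the acyl carbon C8. C8 has a carbonyl oxygen of its own and is joined directly to C4, the carbon of a free carboxylic acid group.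

In this step C8-C4 breaks and C5-C4 forms, which places the carboxylic acid group on C5. N2-C8 forms in the same step, and C5-N2 drops to a single bond. The product holds a new three-membered ring of N2, C8 and the oxygen that linked them in the reactant. C8 is the carbonyl carbon of that ring, N2 bears C5 as its third substituent, and C5 is a saturated carbon bearing the methyl group, a hydrogen, the carboxylic acid group and N2.

Both barriers count from the minimum at the reactant end of the path, at B3LYP-D3(BJ)/def2-SVP in the gas phase, with geometries and harmonic frequencies of that level; in this class one molecule passes through the saddle point. Zero-point energy is what a molecule's vibrations keep at absolute zero; a barrier takes in its change from starting point to saddle point. In electronic energy the barrier is 88.9 kcal/mol, with zero-point energy 86.3 kcal/mol: this step's correction comes to -2.6 kcal/mol. Over 99 counted steps of the class: a median correction of -2.4 kcal/mol, -3.3 kcal/mol to -1.5 kcal/mol for four in five; this step's correction lies inside that range. An estimate for a further step of the class: its electronic barrier with 2.4 kcal/mol taken off, give or take 0.9 kcal/mol; at least four counted steps in five bear that out. What the median correction gives here, 86.5 kcal/mol, misses the computed 86.3 kcal/mol by 0.2 kcal/mol: inside the margin.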